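`COC(=O)[N:5]=[N+:3]=[N-:9].C/[CH:6]=[CH:2]/C>>COC(=O)[N:5]1[N:3]=[N:9][C@H:2](C)[C@H:6]1C`

`COC(=O)[N:5]=[N+:3]=[N-:9].C/[CH:2]=[CH:6]/CO>>COC(=O)[N:5]1[N:3]=[N:9][C@@H:2](C)[C@@H:6]1CO`

Taken from left to right as drawn, each of the two reactions is a 1,3-dipolar cycloaddition of an azide to an alkene.

The azide is the same in the methyl member and the hydroxymethyl member: a chain of three nitrogens, N5, N3 and N9, with a methyl ester group on N5, a plus charge drawn on N3 and a minus charge drawn on N9. Each left-hand side holds two separate molecules, this azide and an alkene with its double bond between C6 and C2 and a methyl group on C2. Each right-hand side holds one molecule, built around a five-membered ring of N5, N3, N9, C2 and C6, and the drawn charges are gone. The ring has two new bonds: N5-C6 forms and N9-C2 forms. N5-N3 drops to a single bond, and C6-C2 drops to a single bond. No bond between two atoms is gone outright. The one group that is changed stands on C6. In the methyl member, C6 carries a methyl group; in the hydroxymethyl member, it carries a hydroxymethyl group. On the left-hand side, C6 is an alkene carbon; on the right-hand side, it is a ring carbon bonded to N5. The changed group is thus directly on an atom whose bonds change, and its hydroxyl oxygen sits one carbon away from C6.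

Two reaction energies within 1.0 kcal/mol of each other are too close to call; otherwise the more negative one is named as the lower; right-hand side less left-hand side, taken between the separate, relaxed molecules of the two sides: that is either member's reaction energy; only the medium changes; the reaction energies stay electronic and at B3LYP-D3(BJ)/def2-SVP; the four numbers rest on the structures optimised in the gas phase. The methyl member has a reaction energy of -31.1 kcal/mol in the gas phase, the hydroxymethyl member one of -35.8 kcal/mol: the hydroxymethyl member is lower in reaction energy by 4.7 kcal/mol. In a conductor-like polarizable continuum model of acetonitrile the methyl member shows a reaction energy of -33.7 kcal/mol, the hydroxymethyl member one of -36.4 kcal/mol; the difference comes to 2.7 kcal/mol, and the lower value belongs to the hydroxymethyl member. On paper, the hydroxymethyl member's reaction forwards and the methyl member's backwards add up to an exchange, whose energy is the hydroxymethyl member's reaction energy less the methyl member's. From the gas phase to the conductor-like model of acetonitrile, -2.6 kcal/mol is the shift of the methyl member's reaction energy and -0.6 kcal/mol that of the hydroxymethyl member's; the difference was -4.7 kcal/mol and becomes -2.7 kcal/mol: a change of 2.0 kcal/mol. For 837 counted pairs from 758 reactions of the class, 0.5 kcal/mol is the median size of a difference's change, 1.0 kcal/mol that of a reaction energy's shift; in eight pairs out of ten the change is 1.3 kcal/mol or less; 574 pairs can be ranked in the gas phase, and in the conductor-like model of acetonitrile the ranking is unchanged in 505, reversed in 8 and lost, as too close, in 61; the pairs counted for the class include this pair. For a pair of the class that was not counted, estimate the difference in the conductor-like model of acetonitrile by the one in the gas phase; eight times out of ten the two lie within 1.3 kcal/mol; in 505 of the 574 ranked pairs the lower member stays the same; for a single reaction energy the median shift is 1.0 kcal/mol: at least twice a difference's 0.5 kcal/mol; agreement between the two settings is counted; the accuracy of the continuum model is a separate matter. The rule, applied to this pair, misses by 2.0 kcal/mol, outside the 1.3 kcal/mol allowed; in the gas phase as in the conductor-like model of acetonitrile, the lower reaction energy belongs to the hydroxymethyl member.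

How often such an estimate holds was counted on some computed cases of the class; for further cases it may hold less often.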